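Question: how far along its path does the saddle point of the step `COc1ccc([N+:7]([CH-:2][C:5](C)=[CH2:1])=[CH2:9])cc1>>COc1ccc([N:7]2[CH:2]=[C:5](C)[CH2:1][CH2:9]2)cc1` lie, and where does that place it among the steps of its class?

The bond to be made is C9-C1, and no bond has to be broken outright. As drawn, from left to right, this step is a 1,5-electrocyclisation of a C-vinyl azomethine ylide.

Start with the reactant, `[CH2:1]=[C:5](C)[CH-:2][N+:7](=[CH2:9])c1ccc(OC)cc1`. It is an open chain, and its atoms read C9, N7, C2, C5, C1 from one end to the other. N7 carries a formal positive charge and C2 a formal negative charge. N7 is joined to C9 by a double bond and to C2 by a single bond, and its third neighbour is a ring carbon of an aryl group. C2 carries one hydrogen and is joined to C5 by a single bond. C5 is joined to C1 by a double bond.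

Next, the groups at these atoms. C9 is a methylene end: two hydrogens, with N7 as its one heavy neighbour. C1 is a methylene end as well: two hydrogens, with C5 as its one heavy neighbour. The two atoms that meet therefore carry no substituent of their own. The groups stand next to them. A methyl group stands on C5, the neighbour of C1. A para-methoxyphenyl group stands on N7, the neighbour of C9, with the methoxy group across the aryl ring from N7.

Now the bookkeeping of the step. C9-C1 forms, and the two methylene ends become neighbours. In the drawing, N7-C9 drops to a single bond, C5-C1 drops to a single bond and C2-C5 rises to a double bond. The carbon-carbon double bond of the reactant stands at C5 and C1, and that of the product stands at C2 and C5. No hydrogen changes its atom, and no group moves from one atom to another.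

The result is the product `COc1ccc([N:7]2[CH:2]=[C:5](C)[CH2:1][CH2:9]2)cc1`, a neutral molecule with a five-membered ring made up of N7, C2, C5, C1 and C9. In this ring N7 has single bonds alone and keeps the para-methoxyphenyl group outside the ring. C2 keeps its hydrogen, C5 keeps its methyl group, and the formal charges of the reactant are gone from the drawing.

A bond's progress is the share made of its change in Wiberg bond order from end to end of the path; the energies, electronic, in the gas phase, at B3LYP-D3(BJ)/def2-SVP, count from the minimum at the reactant end of the path. The barrier comes to 8.4 kcal/mol, the reaction energy to -43.0 kcal/mol. The saddle point has C9-C1 at 2.50 Å (bond order 0.42). The forming bond has come 31% of its way at the saddle point; the 104 steps of its class computed alike show a median of 31%, eight of ten between 30% and 33%: this step lies at that median. These steps split at their median reaction energy, -41.0 kcal/mol: the more downhill half has its saddle points at a median of 31%, the other half at 32%: within a point of each other: in this class the two halves do not part; this step is of the more downhill half. Three classes computed alike, in the order of their median reaction energies, each with that median and with the median of how far the bonds have come at its saddle points: this step's own class, 104 steps: -41.0 kcal/mol, 31%; 65 steps of the kind a 1,3-shift of boron from carbon to oxygen in an alpha-boryl ketone: -15.1 kcal/mol, 51%; 181 steps of the kind a 1,3-silyl shift of an allylsilane: +4.2 kcal/mol, 51%. In this step's class the bonds have come within 2 points of the class's median in eight of ten or more of the steps: so much to allow for on a next step of the class.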